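I start with what is drawn. The reactant is `O=[N+]([O-])[c:3]1cc[c:9]([O:7][CH2:4][CH:6]=[CH2:10])[cH:5][cH:2]1`. An allyl chain hangs on the ether oxygen O7, and O7 sits on ring carbon C9. C5 is the ring neighbour of C9 and carries a hydrogen. The nitro group sits on C3, across the ring from C9. The product is `O=[N+]([O-])[C:3]1=[CH:2][C@@H:5]([CH2:10][CH:6]=[CH2:4])[C:9](=[O:7])C=C1`.

Now the bonds. O7-C4 breaks. C5-C10 forms. C9-O7 rises to a double bond. C4-C6 rises to a double bond, and C6-C10 drops to a single bond. The reacting atoms close a ring of six atoms, and its shape at the saddle point is a boat.

What would I expect for the climb? The forecaster reasoned that a boat should cost extra over a chair. It thought that eclipsing contacts on the approach of the allyl end would add that penalty. For the reaction energy, the forecaster expected the dienone to lie above the ether. It reasoned that the new carbonyl and the new carbon-carbon bond would nearly repay what the ring gives up, and that the nitro group would trim the remainder.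

I need a convention now: the level is ωB97M-V/def2-TZVP//B3LYP-D3(BJ)/def2-SVP in the gas phase and the energies are given in electronic energy, unless something else is named; a barrier is counted from the reactant at its lowest located minimum. The calculation gives a barrier of 45.6 kcal/mol in electronic energy above the reactant at its lowest located minimum at ωB97M-V/def2-TZVP//B3LYP-D3(BJ)/def2-SVP in the gas phase. On the climb, the blind forecast of 37.0 kcal/mol for the barrier in electronic energy above the reactant at its lowest located minimum at ωB97M-V/def2-TZVP//B3LYP-D3(BJ)/def2-SVP in the gas phase came out 8.6 kcal/mol too low. On the two sides of the step, the blind forecast of 5.0 kcal/mol for the reaction energy in electronic energy between the separate, relaxed molecules of the two sides at ωB97M-V/def2-TZVP//B3LYP-D3(BJ)/def2-SVP in the gas phase came out 7.0 kcal/mol too low.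

The same saddle point can be quoted in other kinds of energy. Zero-point energy is the vibrational energy that a molecule keeps even in its lowest vibrational state. With it included, going from electronic energy to electronic energy with zero-point energy lowers the barrier by 1.9 kcal/mol. One kind further, going from electronic energy to enthalpy lowers the barrier by 2.0 kcal/mol. Next I take the free energy, and the calculation gives a barrier of 44.3 kcal/mol in free energy (harmonic, 1 atm) above the reactant at its lowest located minimum at ωB97M-V/def2-TZVP//B3LYP-D3(BJ)/def2-SVP in the gas phase. With the low modes treated apart, going from electronic energy to free energy (low modes after Grimme, 1 atm) lowers the barrier by 1.5 kcal/mol. With the other standard state, the calculation gives a barrier of 44.1 kcal/mol in free energy (low modes after Grimme, 1 M) above the reactant at its lowest located minimum at ωB97M-V/def2-TZVP//B3LYP-D3(BJ)/def2-SVP in the gas phase.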